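The propyl member: `C[C:3](C)=[C:4]=O.CCC[CH:1]=[O:6]>>CCC[C@@H:1]1[C:3](C)(C)[C:4](=O)[O:6]1`. The 3,5-difluorophenyl member: `C[C:3](C)=[C:4]=O.Fc1cc(F)cc([CH:1]=[O:6])c1>>C[C:3]1(C)[C:4](=O)[O:6][C@H:1]1c1cc(F)cc(F)c1`. The two reactions shown share their class: either one, taken from left to right as drawn, is a [2+2] cycloaddition of a ketene with a carbonyl compound to a beta-lactone.

The single change between the two structures is the group on C1: a propyl chain in the propyl member, a 3,5-difluorophenyl ring in the 3,5-difluorophenyl member. The left-hand side of each member holds two separate molecules. One is the same ketene in both, dimethylketene, in which C3 carries two methyl groups and is double-bonded to C4, and C4 is double-bonded in turn to an oxygen atom. The other is an aldehyde, with C1 double-bonded to O6: butanal in the propyl member, 3,5-difluorobenzaldehyde in the 3,5-difluorophenyl member. The right-hand side of each member holds one molecule, a beta-lactone, whose ring has four members. Its ring runs from C1 through C3, C4 and O6 back to C1. Two bonds are new on that side: C3-C1 forms between the two carbon atoms, and C4-O6 forms between the ketene carbon and the aldehyde oxygen. C3-C4 drops to a single bond, and C1-O6 drops to a single bond. On the left-hand side the changed group is bonded directly to C1, an atom whose bonds change; on the right-hand side it stands on the same atom, now a ring atom bonded to C3 and O6. The propyl member attaches it through a methylene carbon, the 3,5-difluorophenyl member through a carbon of the phenyl ring, and the two fluorine atoms stand further off, in the two meta positions of that ring.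

What is compared throughout is the electronic reaction energy at B3LYP-D3(BJ)/def2-SVP; lower means further towards the negative; at 1.0 kcal/mol or less apart, two reaction energies are too close to call; the structures of reactants and products were optimised once, in the gas phase, and both media use them; right-hand side less left-hand side, taken between the separate, relaxed molecules of the two sides: that is either member's reaction energy. Taken in the gas phase, the reaction energy is -34.3 kcal/mol in the propyl member's case and -32.5 kcal/mol in the 3,5-difluorophenyl member's, so that the propyl member lies 1.8 kcal/mol lower. The propyl member's reaction energy in a conductor-like polarizable continuum model of acetonitrile amounts to -34.7 kcal/mol, the 3,5-difluorophenyl member's to -33.1 kcal/mol; the two differ by 1.6 kcal/mol, with the propyl member the lower. Run the 3,5-difluorophenyl member's reaction forwards and the propyl member's backwards, on paper: the energy of that exchange is the 3,5-difluorophenyl member's reaction energy less the propyl member's. The step from the gas phase to the conductor-like model of acetonitrile changes the reaction energy of the propyl member by -0.4 kcal/mol and that of the 3,5-difluorophenyl member by -0.6 kcal/mol; the difference was +1.8 kcal/mol and becomes +1.6 kcal/mol: a change of 0.2 kcal/mol. In this class, where 461 pairs of 357 reactions are counted, 0.3 kcal/mol is the median size of a difference's change, 0.5 kcal/mol that of a reaction energy's shift; in eight pairs out of ten the change is 0.8 kcal/mol or less; of 393 pairs with a lower member in the gas phase, that member is still the lower in the conductor-like model of acetonitrile in 383, the other one in none, and the call is too close in 10; this pair was itself counted. If the pair is a new one of this class, estimate the difference in the conductor-like model of acetonitrile by the one in the gas phase; eight times out of ten the two lie within 0.8 kcal/mol; the ranking is kept in 383 of 393 ranked pairs; one reaction energy alone shifts by 0.5 kcal/mol in the median, more than the 0.3 kcal/mol of a difference but short of double; the counts compare one setting with the other and give no verdict on the continuum model. Held against that rule, this pair's difference changes by 0.2 kcal/mol, within the rule's 0.8 kcal/mol; the propyl member stays the lower member, in the gas phase and in the conductor-like model of acetonitrile.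

How often such an estimate holds was counted on some computed cases of the class; for further cases it may hold less often.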